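`COC(=O)O[C:6](=[CH2:9])[CH2:8][O:1][C:7]#[N:3]>>COC(=O)O[C:6]([CH2:9][N:3]=[C:7]=[O:1])=[CH2:8]`

`c1ccc(C[C:6](=[CH2:9])[CH2:8][O:1][C:7]#[N:3])cc1>>c1ccc(C[C:6]([CH2:9][N:3]=[C:7]=[O:1])=[CH2:8])cc1`

As drawn, from left to right, either reaction is a [3,3]-sigmatropic rearrangement of an allylic cyanate or thiocyanate to an isocyanate or isothiocyanate.

Same in the methoxycarbonyloxy member and the benzyl member: the six reacting atoms and what happens to them. Each reactant is an allylic cyanate. C8 is a methylene carbon carrying O1, O1 is joined to C7, and C7 is triple-bonded to N3, the cyanate end. C8 is bonded to C6, and C6 is double-bonded to the methylene end C9. In the step, N3-C9 forms and O1-C8 breaks. C7-O1 rises to a double bond, C8-C6 rises to a double bond, C6-C9 drops to a single bond, and N3-C7 drops from triple to double. At the transition state the reacting atoms form a ring of six atoms. The one change sits on C6: the methoxycarbonyloxy member has its methoxycarbonyloxy group there, bound through an oxygen, and the benzyl member has a benzyl group, bound through its methylene carbon. C6 neither gains nor loses a neighbour in the step, though both of its neighbours, C8 and C9, change partner. Each product is an allylic isocyanate, with N3 on C9 and the group still on C6.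

The energies in both media rest on the geometries optimised in the gas phase; electronic energy and the level B3LYP-D3(BJ)/def2-SVP apply to every barrier here; no lower barrier is named where the two lie within 1.0 kcal/mol; the two barriers have the same kind of zero: the reactant at its lowest located minimum.

For the methoxycarbonyloxy member the barrier in the gas phase is 18.9 kcal/mol, for the benzyl member it is 16.3 kcal/mol: the two lie 2.6 kcal/mol apart, and the benzyl member has the lower barrier.

The methoxycarbonyloxy member comes to a barrier of 17.5 kcal/mol in a conductor-like polarizable continuum model of toluene, the benzyl member to one of 15.6 kcal/mol: the two lie 1.9 kcal/mol apart, and the benzyl member has the lower barrier.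

Set against the gas phase, the conductor-like model of toluene moves the methoxycarbonyloxy member's barrier by -1.4 kcal/mol and the benzyl member's by -0.7 kcal/mol; the gap between the two, counted as the benzyl member's barrier less the methoxycarbonyloxy member's, changes from -2.6 kcal/mol to -1.9 kcal/mol, by 0.7 kcal/mol.

Among 212 counted pairs that 155 reactions of the class form, barriers move by 0.6 kcal/mol in the median, gaps by 0.4 kcal/mol, each taken without its sign; in eight of ten pairs the gap moves by 1.0 kcal/mol at most; of the 144 pairs whose gap is called in the gas phase, the order in the conductor-like model of toluene is the same in 140, the reverse in none and too close to call in 4; the class's count takes in this pair too.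

For a further pair of this class, the estimate of the gap in the conductor-like model of toluene is the gap in the gas phase, to within 1.0 kcal/mol in eight cases of ten; the barriers themselves move somewhat further: 0.6 kcal/mol in the median against 0.4 kcal/mol, less than twice as far; these numbers are on the change of medium alone, not on how true the continuum model is.

With 0.7 kcal/mol, the move of this pair's gap lies within the allowance of 1.0 kcal/mol; and the order stands: the lower barrier is the benzyl member's in the gas phase and in the conductor-like model of toluene.

How often such an estimate holds was counted on some computed cases of the class; for further cases it may hold less often.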